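In `CO[c:7]1[cH:6][cH:2][cH:3]c(=O)[o:10]1.CO[C:5]#[C:4]C>>CO[C@@:7]12[CH:6]=[CH:2][C@@H:3](C(=O)[O:10]1)[C:5](OC)=[C:4]2C` there are two bonds to make, C3-C5 and C7-C4, and nothing to break.

The step drawn here, read from left to right, is a Diels-Alder reaction of a 2-pyrone with an alkyne.

Start with the ring partner, `CO[c:7]1[cH:6][cH:2][cH:3]c(=O)[o:10]1`: a six-membered ring of five carbons and O10, with an unlabelled carbonyl carbon between C3 and O10. C7 is the ring carbon on the other side of O10, and it carries a methoxy group. C6, C2 and C3 carry one hydrogen each. The other partner, `C[C:4]#[C:5]OC`, is a short open chain built around the C5-C4 triple bond, with a methoxy group on C5 and a methyl group on C4. Worth keeping straight: the methoxy end of the alkyne goes to the hydrogen-bearing C3, and the methyl end goes to the methoxy-bearing C7. The product, `CO[C:5]1=[C:4](C)[C@:7]2(OC)[CH:6]=[CH:2][C@H:3]1C(=O)[O:10]2`, is a single bicyclic molecule with C7 and C3 as bridgeheads. Three bridges link them: C6 and C2; the carbonyl carbon and O10; C4 and C5. C7 now has four non-hydrogen neighbours: the methoxy oxygen, O10, C6 and C4. C2-C6 rises to a double bond. C3-C2 drops to a single bond, and C6-C7 drops to a single bond. C5-C4 ends up as a double bond.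

The comparison is of electronic energies in the gas phase; only the level of the energy changes: the geometries are those of B3LYP-D3(BJ)/def2-SVP; by reaction energy is meant the difference between the separate, relaxed molecules of the two sides.

This step's reaction energy is -36.8 kcal/mol at B3LYP-D3(BJ)/def2-SVP and -41.2 kcal/mol at ωB97M-V/def2-TZVP: a shift of -4.4 kcal/mol.

Among the 389 steps counted for this class, the median shift is -2.1 kcal/mol and eight of ten fall between -3.2 kcal/mol and -1.2 kcal/mol; among those counted, this step lies under that span.

Given a further step of the class, the estimate of the reaction energy at ωB97M-V/def2-TZVP is the value at B3LYP-D3(BJ)/def2-SVP less 2.1 kcal/mol, usually to within 1.1 kcal/mol (how far the span above reaches from its median); the margin is on the shift between the two levels alone, not on how accurate either level is.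

For this step the rule yields -36.8 kcal/mol less 2.1 kcal/mol, that is -38.9 kcal/mol, where ωB97M-V/def2-TZVP gives -41.2 kcal/mol; 2.3 kcal/mol apart, outside the margin.

How often such an estimate holds was counted on some computed cases of the class; for further cases it may hold less often.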